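How far does the barrier of this step differ from one level of theory to the next?

Start with the drawing: `CCC(=O)c1cccc[n:5]1.C[C:6]1(C(F)(F)F)[O:1][O:2]1>>CCC(=O)c1cccc[n+:5]1[O-:1].C[C:6](C(F)(F)F)=[O:2]`. N5 is the ring nitrogen, and the ring carbon next to it carries a carbonyl group that ends in an ethyl group. In the other molecule, O1 and O2 are bonded to each other and both are bonded to C6, which carries a methyl group and a trifluoromethyl group. On the right, O1 sits on N5, with a formal positive charge on N5 and a formal negative charge on O1, and O2 stays on C6. So N5-O1 forms, O1-O2 breaks, O1-C6 breaks, and O2-C6 rises to a double bond. The step drawn here, read from left to right, is an oxidation of a pyridine at nitrogen to its N-oxide by a dioxirane.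

The saddle point and the minima on both sides were optimised at B3LYP-D3(BJ)/def2-SVP in the gas phase, and every other level is a single point on those geometries. What does each of the other levels do to the barrier? How high is the barrier at each level, and what reaction energy belongs to each? Unless something else is named, barriers are counted from the separated molecules and given in electronic energy, in the gas phase, at B3LYP-D3(BJ)/def2-SVP.

Begin with the two levels that differ from the geometry's level in the basis set alone. Going from B3LYP-D3(BJ)/def2-SVP to B3LYP-D3(BJ)/6-31G(d)//B3LYP-D3(BJ)/def2-SVP, in electronic energy in the gas phase, moves the barrier, counted from the separated molecules, by 0.2 kcal/mol: the two values count as about the same. Next, going from B3LYP-D3(BJ)/def2-SVP to B3LYP-D3(BJ)/def2-TZVP//B3LYP-D3(BJ)/def2-SVP, in electronic energy in the gas phase, raises the barrier, counted from the separated molecules, by 3.2 kcal/mol. Now take two levels with another functional and another basis set. Going from B3LYP-D3(BJ)/def2-SVP to M06-2X/6-31G(d)//B3LYP-D3(BJ)/def2-SVP, in electronic energy in the gas phase, raises the barrier, counted from the separated molecules, by 14.5 kcal/mol. Then, going from B3LYP-D3(BJ)/def2-SVP to ωB97X-D/6-311+G(d,p)//B3LYP-D3(BJ)/def2-SVP, in electronic energy in the gas phase, raises the barrier, counted from the separated molecules, by 7.6 kcal/mol.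

And the barriers themselves? Level after level on the same structures (the saddle point and the minima on both sides, from B3LYP-D3(BJ)/def2-SVP), the barrier in electronic energy above the separated molecules in the gas phase reads 4.0 kcal/mol at B3LYP-D3(BJ)/def2-SVP, 3.8 kcal/mol at B3LYP-D3(BJ)/6-31G(d), 7.2 kcal/mol at B3LYP-D3(BJ)/def2-TZVP, 18.5 kcal/mol at M06-2X/6-31G(d) and 11.6 kcal/mol at ωB97X-D/6-311+G(d,p).

What remains is the energy between the two sides of the drawing, taken in the same order of levels. The list opens with a reaction energy of -32.3 kcal/mol at B3LYP-D3(BJ)/def2-SVP in the gas phase, in electronic energy, between the separate, relaxed molecules of the two sides. Next stands a reaction energy of -28.4 kcal/mol at B3LYP-D3(BJ)/6-31G(d)//B3LYP-D3(BJ)/def2-SVP in the gas phase, in electronic energy, between the separate, relaxed molecules of the two sides. Then comes a reaction energy of -31.6 kcal/mol at B3LYP-D3(BJ)/def2-TZVP//B3LYP-D3(BJ)/def2-SVP in the gas phase, in electronic energy, between the separate, relaxed molecules of the two sides. The fourth entry is a reaction energy of -22.0 kcal/mol at M06-2X/6-31G(d)//B3LYP-D3(BJ)/def2-SVP in the gas phase, in electronic energy, between the separate, relaxed molecules of the two sides. The fifth is a reaction energy of -29.9 kcal/mol at ωB97X-D/6-311+G(d,p)//B3LYP-D3(BJ)/def2-SVP in the gas phase, in electronic energy, between the separate, relaxed molecules of the two sides.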